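The bonds to be made and broken are read from the labelled reaction `O=c1o[cH:6][cH:1][cH:9][cH:3]1.c1coc([CH:2]=[CH2:7])c1>>O=C1O[C@@H:6]2[CH:1]=[CH:9][C@H:3]1[CH2:7][C@@H:2]2c1ccco1`. As drawn, from left to right, this step is a Diels-Alder reaction of a 2-pyrone with an alkene. The product side has two new bonds, C3-C7 and C6-C2. No bond of the reactants is broken outright. The pyrone `O=c1[cH:3][cH:9][cH:1][cH:6]o1` is a six-membered lactone ring of five carbons and one oxygen, with the carbonyl group beside the ring oxygen. In it, C6 is bonded to the ring oxygen and C3 to the carbonyl carbon, and each of these two atoms bears one hydrogen. The alkene `[CH2:7]=[CH:2]c1ccco1` is vinylfuran, a vinyl group on a five-membered furan ring, attached at a ring carbon next to the furan oxygen. Its C2 carries the furan ring and one hydrogen, and C7 is a methylene end. C7-C2 drops to a single bond. C3-C9 and C1-C6 each drop to a single bond, and C9-C1 rises to a double bond. The product `O=C1O[C@@H:6]2[CH:1]=[CH:9][C@H:3]1[CH2:7][C@@H:2]2c1ccco1` is a bicyclic lactone with C3 and C6 as bridgeheads. Three bridges of two atoms each join them: the carbonyl carbon with the lactone oxygen, C9 with C1, and C7 with C2. The drawing fixes the configuration at C6, C3 and C2. All energies are electronic energies in the gas phase; one set of geometries, optimised at B3LYP-D3(BJ)/def2-SVP, serves both levels; each reaction energy is taken between the separate, relaxed molecules of the two sides. From B3LYP-D3(BJ)/def2-SVP to B3LYP-D3(BJ)/def2-TZVP this step's reaction energy goes from -21.2 kcal/mol to -15.0 kcal/mol: the reaction energy shifts by +6.2 kcal/mol. Within the class, over 317 counted steps, the shift has its median at +7.0 kcal/mol; +6.2 kcal/mol to +8.4 kcal/mol holds eight of ten; this step, one of those counted, lies at the lower end of that span. Given a further step of the class, the reaction energy at B3LYP-D3(BJ)/def2-TZVP is estimated as the one at B3LYP-D3(BJ)/def2-SVP plus 7.0 kcal/mol, with a margin of 1.4 kcal/mol (how far the span above reaches from its median); the margin tells how well the one level can stand in for the other in this class, not how accurate either is. Worked on this step, -21.2 kcal/mol plus 7.0 kcal/mol makes -14.2 kcal/mol; the value computed at B3LYP-D3(BJ)/def2-TZVP is -15.0 kcal/mol; the difference, 0.8 kcal/mol, is inside the margin. B3LYP-D3(BJ)/def2-TZVP puts this step's reaction energy too high: on the same geometries ωB97M-V/def2-TZVP gives -27.6 kcal/mol.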